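Student: How high is the barrier when `[CH2-:2]/[N+:7](C)=[CH:3]\C#N` adds to `[CH:1]#[C:8]C`, and how does the number depend on the level at which it is evaluated?

Tutor: Begin with the bonds. C3-C1 forms, and C2-C8 forms. Written with its labels, the whole change is `C/[N+:7]([CH2-:2])=[CH:3]/C#N.C[C:8]#[CH:1]>>C[N:7]1[CH2:2][C:8](C)=[CH:1][C@@H:3]1C#N`. In `C/[N+:7]([CH2-:2])=[CH:3]/C#N` the nitrogen N7 carries the formal positive charge and a methyl group. On one side of it stands the methylene carbon C2 with the formal negative charge, on the other side C3, which bears the cyano group. In `C[C:8]#[CH:1]` the carbon C1 holds the hydrogen and C8 holds the methyl group. C1-C8 drops to a double bond and C3-N7 to a single bond in the course of the step. Joining C3 to C1 and C2 to C8 closes a ring, and in `C[N:7]1[CH2:2][C:8](C)=[CH:1][C@@H:3]1C#N` that ring has five members: N7, C2, C8, C1 and C3. The charges drawn on the dipole are gone in the product.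

Now the open questions. How high is the saddle point above the two molecules? What does each level say about that height when the structures themselves stay as they were optimised? Before any energy, one convention: what follows is electronic energy at B3LYP-D3(BJ)/def2-SVP in the gas phase wherever nothing else is named, with each barrier counted from the separated molecules.

The saddle point and the minima on both sides were optimised at B3LYP-D3(BJ)/def2-SVP, and every other level is a single point on those structures. For the height of the saddle point, on the geometries optimised at B3LYP-D3(BJ)/def2-SVP, the saddle point's and those of the minima on both sides, the barrier in electronic energy above the separated molecules in the gas phase comes to 3.4 kcal/mol at B3LYP-D3(BJ)/def2-SVP, 2.0 kcal/mol at PBE0-D3(BJ)/def2-SVP and 5.7 kcal/mol at ωB97M-V/def2-TZVP.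

Take the other two levels in turn against the geometry's own. For the single point that keeps the basis set, in electronic energy in the gas phase, the change from B3LYP-D3(BJ)/def2-SVP to PBE0-D3(BJ)/def2-SVP//B3LYP-D3(BJ)/def2-SVP lowers the barrier, counted from the separated molecules, by 1.3 kcal/mol. For the remaining level, in electronic energy in the gas phase, the change from B3LYP-D3(BJ)/def2-SVP to ωB97M-V/def2-TZVP//B3LYP-D3(BJ)/def2-SVP raises the barrier, counted from the separated molecules, by 2.3 kcal/mol.

What about the energy of the step as a whole? The geometry's own level yields a reaction energy in electronic energy between the separate, relaxed molecules of the two sides at B3LYP-D3(BJ)/def2-SVP in the gas phase that comes to -72.2 kcal/mol. Next comes a reaction energy in electronic energy between the separate, relaxed molecules of the two sides at PBE0-D3(BJ)/def2-SVP//B3LYP-D3(BJ)/def2-SVP in the gas phase that comes to -82.3 kcal/mol. The remaining single point puts beside these a reaction energy in electronic energy between the separate, relaxed molecules of the two sides at ωB97M-V/def2-TZVP//B3LYP-D3(BJ)/def2-SVP in the gas phase that comes to -75.9 kcal/mol.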